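`C=C/[CH:6]=[N+:5](/C)[O-:8].c1coc([C:1]#[N:4])n1>>C=C[C@@H:6]1[N:5](C)[O:8][C:1](c2ncco2)=[N:4]1`

`C=C/[CH:6]=[N+:5](/C)[O-:8].COC[C:1]#[N:4]>>C=C[C@@H:6]1[N:5](C)[O:8][C:1](COC)=[N:4]1`

As drawn, from left to right, either reaction is a 1,3-dipolar cycloaddition of a nitrone to a cyano group.

The single change between the two structures is the group on C1: the oxazol-2-yl member carries an oxazole ring there, joined through the ring carbon that lies between its oxygen and its nitrogen, and the methoxymethyl member carries a methylene carbon bearing a methoxy group. Everything else is shared. One partner in each reaction is a nitrone: C6 is double-bonded to N5, N5 bears a methyl group and a formal positive charge, O8 bears the formal negative charge, and C6 carries a vinyl group. The other partner bears the cyano group, with C1 triple-bonded to N4. In both members two bonds form, C6-N4 and O8-C1, and none breaks as drawn. C6-N5 drops to a single bond, and N4-C1 drops to a double bond. The changed group stands directly on C1, an atom of the new bond O8-C1, and stays outside the new ring. Each product is a neutral ring of five atoms, running O8, N5, C6, N4, C1, with the vinyl group intact on C6, now a stereocentre, the methyl group on N5 and the group of its member on C1.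

No lower barrier is named where the two lie within 1.0 kcal/mol; for either member a barrier is the height above the separated molecules; the barriers are told in electronic energy, all of them at B3LYP-D3(BJ)/def2-SVP; the energies in both media rest on the geometries optimised in the gas phase.

In the gas phase the barrier is 11.6 kcal/mol for the oxazol-2-yl member and 11.3 kcal/mol for the methoxymethyl member: 0.3 kcal/mol apart, and so too close to call.

The oxazol-2-yl member comes to a barrier of 12.9 kcal/mol in a conductor-like polarizable continuum model of acetonitrile, the methoxymethyl member to one of 15.7 kcal/mol: the oxazol-2-yl member has the lower one, by 2.8 kcal/mol.

The barriers move by +1.3 kcal/mol for the oxazol-2-yl member and by +4.4 kcal/mol for the methoxymethyl member between the gas phase and the conductor-like model of acetonitrile; the gap, the methoxymethyl member's barrier less the oxazol-2-yl member's, goes from -0.3 kcal/mol to +2.8 kcal/mol: a move of 3.1 kcal/mol.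

Among 36 counted pairs that 31 reactions of the class form, the sizes of the moves have these medians: 4.1 kcal/mol for a barrier, 1.1 kcal/mol for a gap; for eight of ten gaps the move is 2.8 kcal/mol or less; among the 26 pairs with a called gap in the gas phase the order is the same in the conductor-like model of acetonitrile for 23, the other way round for none and too close to call for 3; the count holds this pair too.

When a further pair of the class is taken up, the estimate of the gap in the conductor-like model of acetonitrile is the gap in the gas phase, to within 2.8 kcal/mol in eight cases of ten; the barriers themselves move at least twice as far: 4.1 kcal/mol in the median against 1.1 kcal/mol; these numbers are on the change of medium alone, not on how true the continuum model is.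

This pair's gap moves by 3.1 kcal/mol, beyond the 2.8 kcal/mol that eight of ten keep; in the gas phase the two are too close to call; in the conductor-like model of acetonitrile the oxazol-2-yl member has the lower barrier.

How often such an estimate holds was counted on some computed cases of the class; for further cases it may hold less often.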